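`COC(=O)[N:2]=[N+:5]=[N-:4].CC(C)C[C:3]#[CH:6]`

The ester group sits on N2 of the azide, and the isobutyl group sits on C3 of the alkyne, whose other end, C6, carries a hydrogen: `COC(=O)[N:2]=[N+:5]=[N-:4].CC(C)C[C:3]#[CH:6]>>COC(=O)[n:2]1[n:5][n:4][cH:6][c:3]1CC(C)C`. The step drawn here, read from left to right, is a 1,3-dipolar cycloaddition of an azide to an alkyne. Two bonds form, N2-C3 and N4-C6, and the product ring holds five atoms: N2, N5, N4, C6 and C3. The ester group and the isobutyl group end up on neighbouring ring atoms.

The forecaster reasoned that the ester group pulls electron density out of the azide. It pictured the alkyne as mildly electron-rich. The forecaster judged this pairing to be a reasonable electronic match. It expected the uncatalysed addition to be slow, since azide and alkyne should need costly bending toward the transition structure. It also expected a barrier somewhat below that of an unactivated alkyl azide. For the far end of the step, the forecaster reasoned that two weak pi bonds trade for two new sigma bonds and that the new aromatic ring should add a payoff. It judged that the ester on the ring nitrogen should slightly reduce that gain.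

Unless something else is named, an energy here is an electronic energy at ωB97M-V/def2-TZVP on geometries from B3LYP-D3(BJ)/def2-SVP in the gas phase and a barrier is counted from the separated molecules. For the saddle point of this step, the calculation gives a 20.0 kcal/mol barrier at ωB97M-V/def2-TZVP//B3LYP-D3(BJ)/def2-SVP in the gas phase, in electronic energy, above the separated molecules. The blind forecast of 24.0 kcal/mol for the barrier in electronic energy above the separated molecules at ωB97M-V/def2-TZVP//B3LYP-D3(BJ)/def2-SVP in the gas phase lies 4.0 kcal/mol over the calculated value.

The same saddle point can be quoted in other kinds of energy. With zero-point energy, the step shows a 20.7 kcal/mol barrier at ωB97M-V/def2-TZVP//B3LYP-D3(BJ)/def2-SVP in the gas phase, in electronic energy with zero-point energy, above the separated molecules. The enthalpy of activation is the enthalpy of the saddle point minus the enthalpy of the separated molecules, the heat taken up at constant pressure on the way to the top. Enthalpy brings a 20.4 kcal/mol barrier at ωB97M-V/def2-TZVP//B3LYP-D3(BJ)/def2-SVP in the gas phase, in enthalpy, above the separated molecules. The barrier, counted from the separated molecules, moves by 0.4 kcal/mol when enthalpy takes the place of electronic energy at B3LYP-D3(BJ)/def2-SVP in the gas phase: the two values count as about the same. The next kind of energy, free energy, brings a 32.8 kcal/mol barrier at ωB97M-V/def2-TZVP//B3LYP-D3(BJ)/def2-SVP in the gas phase, in free energy (harmonic, 1 atm), above the separated molecules. The barrier, counted from the separated molecules, rises by 12.8 kcal/mol when free energy (harmonic, 1 atm) takes the place of electronic energy at B3LYP-D3(BJ)/def2-SVP in the gas phase. Treating the low modes after Grimme yields a 34.0 kcal/mol barrier at ωB97M-V/def2-TZVP//B3LYP-D3(BJ)/def2-SVP in the gas phase, in free energy (low modes after Grimme, 1 atm), above the separated molecules. The standard state comes next, with a 30.9 kcal/mol barrier at ωB97M-V/def2-TZVP//B3LYP-D3(BJ)/def2-SVP in the gas phase, in free energy (harmonic, 1 M), above the separated molecules. Both changes at once yield a 32.1 kcal/mol barrier at ωB97M-V/def2-TZVP//B3LYP-D3(BJ)/def2-SVP in the gas phase, in free energy (low modes after Grimme, 1 M), above the separated molecules.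

The step leads to the ring product `COC(=O)n1nncc1CC(C)C`. The path ends with a reaction energy of -61.4 kcal/mol at ωB97M-V/def2-TZVP//B3LYP-D3(BJ)/def2-SVP in the gas phase, in electronic energy, between the minima at the two ends of the path. The same minima show a reaction energy of -60.6 kcal/mol at B3LYP-D3(BJ)/def2-SVP in the gas phase, in electronic energy, between the minima at the two ends of the path. The two sides also have a reaction energy of -67.0 kcal/mol at ωB97M-V/def2-TZVP//B3LYP-D3(BJ)/def2-SVP in the gas phase, in electronic energy, between the separate, relaxed molecules of the two sides. The blind forecast of -58.0 kcal/mol for the reaction energy in electronic energy between the separate, relaxed molecules of the two sides at ωB97M-V/def2-TZVP//B3LYP-D3(BJ)/def2-SVP in the gas phase lies 9.0 kcal/mol over the calculated value.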